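Start with what the drawing gives you. Here are the two partners: `COC(=O)C[C:5]#[N+:7][S-:2]` and `C[C:9](CC#N)=[CH2:8]`. On one side, S2 is bonded to N7 and carries a formal negative charge, while N7 carries a formal positive charge and is joined by a triple bond to C5. What sits next to C5? A methylene group that links it to the ester group. What sits on the alkene? C8 is a bare methylene end. C9 bears a methyl group and a cyanomethyl group.

Now count what has to happen. The drawn product is a five-membered ring of sulfur, nitrogen and three carbons. Two new bonds form, one to C5 and one to S2, and the alkene supplies both partners. That leaves you a choice: which alkene carbon goes to which end?

Here is the path named substituted carbon at sulfur: `COC(=O)C[C:5]#[N+:7][S-:2].C[C:9](CC#N)=[CH2:8]>>COC(=O)C[C:5]1=[N:7][S:2][C@@:9](C)(CC#N)[CH2:8]1`. C5-C8 forms and S2-C9 forms, and you can see C9 bonded to sulfur in the ring. Here is the path named substituted carbon at carbon: `COC(=O)C[C:5]#[N+:7][S-:2].C[C:9](CC#N)=[CH2:8]>>COC(=O)C[C:5]1=[N:7][S:2][CH2:8][C@:9]1(C)CC#N`. C5-C9 forms and S2-C8 forms, and now C9 is bonded to C5. On both paths the alkene's C8-C9 drops to a single bond, and C5-N7 drops from a triple to a double bond. The atoms in play are the same, and the pairing is what differs.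

What would you expect from the structures alone? The forecaster reasoned that a new carbon-carbon bond would need a short, compact approach. It reasoned that a bond to sulfur would be long and soft. It thought that a quaternary centre built on C5 would press the ester-bearing chain against the methyl and cyanomethyl groups. The forecaster argued that the alkyl groups should make C9 the carbon best able to bear partial positive character. It thought that C5 would accept electrons most readily, and that soft, nucleophilic sulfur should take C9. The forecaster expected that the substituted carbon at sulfur path would have the lower barrier.

Barriers are counted from the separated molecules; unless something else is named they are given in electronic energy, in the gas phase, at ωB97M-V/def2-TZVP//B3LYP-D3(BJ)/def2-SVP. On the two barriers, the blind forecast that the substituted carbon at sulfur path would have the lower barrier does not hold: the barrier in electronic energy above the separated molecules at ωB97M-V/def2-TZVP//B3LYP-D3(BJ)/def2-SVP in the gas phase on the substituted carbon at carbon path, 9.7 kcal/mol, and that on the substituted carbon at sulfur path, 9.4 kcal/mol, are about the same.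

Now walk each path to its transition state, and look at the new bonds there. For what comes, the bond orders are of Wiberg's kind, in the IAO basis, at B3LYP-D3(BJ)/def2-SVP. Take the substituted carbon at sulfur path to begin with. The optimised structure has 2.20 Å for C5-C8 and 2.87 Å for S2-C9 at the transition state of the substituted carbon at sulfur path. C5-C8 has made 29% of its change in bond order, and S2-C9 has made 23% of its change in bond order.

Turn to the other pairing, where the partners meet the opposite way round. Here the saddle point has 2.31 Å for C5-C9 and 2.65 Å for S2-C8 at the transition state of the substituted carbon at carbon path. C5-C9 has made 28% of its change in bond order, and S2-C8 has made 30% of its change in bond order. Is one of these two bonds out in front? S2-C8 and C5-C9 are about equally far along at the transition state of the substituted carbon at carbon path. And where do the saddle points sit along their paths? The transition state is early in both paths.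

Now set the two barriers side by side once more. In the calculation, the barrier in electronic energy above the separated molecules at ωB97M-V/def2-TZVP//B3LYP-D3(BJ)/def2-SVP in the gas phase of the substituted carbon at sulfur path and that of the substituted carbon at carbon path lie 0.3 kcal/mol apart, which counts as about the same. Can you name a winner from that? The substituted carbon at sulfur path and the substituted carbon at carbon path lie too close to name a winner. You can also hold a second pair of barriers beside the first: the barrier in electronic energy above the separated molecules at B3LYP-D3(BJ)/def2-SVP in the gas phase on the substituted carbon at carbon path, 3.4 kcal/mol, and that on the substituted carbon at sulfur path, 3.7 kcal/mol, are about the same.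

What about the two products, then? The reaction energy in electronic energy between the separate, relaxed molecules of the two sides at ωB97M-V/def2-TZVP//B3LYP-D3(BJ)/def2-SVP in the gas phase on the substituted carbon at sulfur path, -56.5 kcal/mol, is lower than that on the substituted carbon at carbon path, -54.8 kcal/mol.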